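`CO[C:5](=[CH2:4])[O:9][CH2:6][C:3](c1ccncc1)=[CH2:2]`

Student: What happens to this rearrangement when the 4-pyridyl group on C3 is swapped for an isobutyl group?

Tutor: Let us start with what stays the same in both reactions. Each reactant has a methoxy group on C5, and C5 is double-bonded to the methylene end C4. O9 links C5 to C6, C6 is joined to C3, and C3 is double-bonded to the methylene end C2. Here is the 4-pyridyl member as drawn: `CO[C:5](=[CH2:4])[O:9][CH2:6][C:3](c1ccncc1)=[CH2:2]>>CO[C:5]([CH2:4][CH2:2][C:3](c1ccncc1)=[CH2:6])=[O:9]`. The isobutyl member starts from `C=C(COC(=C)OC)CC(C)C` and ends at `C=C(CCC(=O)OC)CC(C)C`.

Read the drawing from left to right. C4-C2 forms and O9-C6 breaks in the same step. C5-O9 rises to a double bond, and C6-C3 rises to a double bond. C4-C5 drops to a single bond, and C3-C2 drops to a single bond.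

The one difference is the group on C3. C3 neither gains nor loses a neighbour, but it is bonded to C2, which takes up the new bond, and to C6, which gives up its bond to O9. The group therefore stands on an atom next to both of these reacting ends.

That leaves two open questions. How high is the barrier in each member? And at each transition state, how far has each of the two bonds come?

Take the barrier. Energies are given in electronic energy at ωB97M-V/def2-TZVP//B3LYP-D3(BJ)/def2-SVP in the gas phase and a barrier is counted from the reactant at its lowest located minimum, unless something else is named. In the calculation, going from the 4-pyridyl member to the isobutyl member raises the barrier in electronic energy above the reactant at its lowest located minimum at ωB97M-V/def2-TZVP//B3LYP-D3(BJ)/def2-SVP in the gas phase by 2.2 kcal/mol, from 23.9 kcal/mol to 26.1 kcal/mol.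

Now for the transition states. Bond orders are Wiberg bond orders in the IAO basis, at B3LYP-D3(BJ)/def2-SVP. Begin at C2, with the bond that is forming. How far has C4-C2 come? The share of its change in bond order that C4-C2 has made at the transition state of the 4-pyridyl member, 32%, is larger than that at the transition state of the isobutyl member, 26%. Then move to C6, with the bond that is breaking. What about O9-C6? The share of its change in bond order that O9-C6 has made at the transition state of the isobutyl member, 47%, is larger than that at the transition state of the 4-pyridyl member, 40%. Within the isobutyl member, how do its two bonds stand against each other? At the transition state of the isobutyl member, O9-C6 is further along than C4-C2.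

What about the two bonds as a pair? The mean share of their change in bond order that the two forming and breaking bonds have made at the transition state of the 4-pyridyl member, 36%, and that at the transition state of the isobutyl member, 37%, are about the same. Where on the path do the saddle points stand? The transition state is early in both members. How evenly do the two bonds change? The synchronicity at the transition state of the 4-pyridyl member, 0.88, is larger than that at the transition state of the isobutyl member, 0.71.

Where does the step end? Each product has an ester group at C5 and a double bond between C3 and C6. For the whole change, the reaction energy in electronic energy between the reactant and the product, each at its lowest located minimum at ωB97M-V/def2-TZVP//B3LYP-D3(BJ)/def2-SVP in the gas phase for the 4-pyridyl member, -37.2 kcal/mol, and that for the isobutyl member, -36.5 kcal/mol, are about the same.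

A second pair of barriers stands beside the first: the barrier in electronic energy above the reactant at its lowest located minimum at B3LYP-D3(BJ)/def2-SVP in the gas phase for the 4-pyridyl member, 20.5 kcal/mol, is lower than that for the isobutyl member, 21.8 kcal/mol.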